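`[F:3][C:7][F:8].CC(C)(c1ccco1)[C:5]#[CH:4]`

Are C7-C4 and C7-C5 the bonds that have to be made, and is any bond to be broken, in `[F:3][C:7][F:8].CC(C)(c1ccco1)[C:5]#[CH:4]>>CC(C)(c1ccco1)[C:5]1=[CH:4][C@@:7]1([F:3])[F:8]`?

As drawn, from left to right, this step is an addition of a singlet carbene to an alkyne (a cyclopropene forms).

Two bonds form, C7-C4 and C7-C5, and both end on C7. No bond breaks as drawn. C4-C5, a triple bond in the alkyne, stands as a double bond in the product.

What is the carbene partner? It is difluorocarbene: C7 is a lone carbon bonded to F3 and F8, with no hydrogen and no other carbon on it.

What sits on the two alkyne carbons? C4 is the terminal carbon and carries a hydrogen. C5 carries a carbon that bears two methyl groups and a furan ring, joined to that ring at the carbon next to the ring oxygen.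

Which ring does the drawn product contain? C4, C5 and C7 make up a three-membered ring, in which C7 is the saturated carbon with its two fluorines.

All barriers rest on electronic energies from B3LYP-D3(BJ)/def2-SVP; every barrier is taken from the separated molecules; no structure was relaxed in a solvent model: each such model acts on the gas-phase geometries as they are. For this step the calculation gives a barrier of 6.3 kcal/mol in a conductor-like polarizable continuum model of acetonitrile and of 4.2 kcal/mol in the SMD (solvation model based on density) continuum model of acetonitrile: the change of model shifts the barrier by -2.1 kcal/mol. Looking at all 95 counted steps of this class, the median shift of the barrier is -1.9 kcal/mol; eight of ten lie between -2.2 kcal/mol and -1.3 kcal/mol; this step belongs to those counted and lies within that span. When a further step of the class is taken up, take 1.9 kcal/mol off the value in the conductor-like model of acetonitrile, and the result estimates that step's barrier in the SMD model of acetonitrile, the margin being 0.6 kcal/mol (so far does the span reach from its median); the margin speaks of the shift alone and leaves open whether either model is right. Worked through for this step, 6.3 kcal/mol less 1.9 kcal/mol equals 4.4 kcal/mol; in the SMD model of acetonitrile the calculation finds 4.2 kcal/mol, so that 0.2 kcal/mol lies between the two, inside the margin; without the 1.9 kcal/mol of the rule the gap is 2.1 kcal/mol.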